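Start with what you can read off the drawing: `N#CC[N:4]=[N+:1]=[N-:5].C[C:3](C)=[CH:6]C1CC1>>C[C:3]1(C)[N:5]=[N:1][N:4](CC#N)[C@H:6]1C1CC1`. Which groups sit on the reacting atoms? On the azide `N#CC[N:4]=[N+:1]=[N-:5]`, N4 carries the cyanomethyl group and N5 is the terminal nitrogen, with N1 between them. On the alkene `C[C:3](C)=[CH:6]C1CC1`, C3 carries two methyl groups, and C6 carries one hydrogen and a cyclopropyl group. You can see that two bonds form, N4-C6 and N5-C3.

Now make one change. Replace the cyclopropyl group on C6 by a methoxymethyl group and you have the alkene `COCC=C(C)C`, with the same azide and the same two new bonds: `N#CC[N:4]=[N+:1]=[N-:5].COC[CH:6]=[C:3](C)C>>COC[C@H:6]1[N:4](CC#N)[N:1]=[N:5][C:3]1(C)C`. The change sits directly on an atom that gains a bond, and one carbon stands between C6 and the oxygen of the new group.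

What would you expect before any calculation? The forecaster reasoned that the alkene would donate electrons into the azide. It reasoned that the bent ring bonds of the cyclopropyl group would overlap with the alkene's pi system and raise its occupied orbital. The forecaster expected the oxygen of the methoxymethyl group to act as a mild inductive withdrawer and to make the alkene a poorer partner. The forecaster expected the cyclopropyl member to have the lower barrier, and it guessed a definite size for the gap.

The setting, unless another is named: electronic energy, ωB97M-V/def2-TZVP//B3LYP-D3(BJ)/def2-SVP, the gas phase, with a barrier measured from the separated molecules. The blind forecast that the cyclopropyl member would have the lower barrier does not hold: the barrier in electronic energy above the separated molecules at ωB97M-V/def2-TZVP//B3LYP-D3(BJ)/def2-SVP in the gas phase for the methoxymethyl member, 14.7 kcal/mol, is lower than that for the cyclopropyl member, 17.6 kcal/mol. As to the size of the gap, the blind forecast of 1.5 kcal/mol for the gap by which the cyclopropyl member would lie below the other, both barriers taken in electronic energy above the separated molecules at ωB97M-V/def2-TZVP//B3LYP-D3(BJ)/def2-SVP in the gas phase, came out 4.4 kcal/mol too large.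

So what does the swap on C6 do to the barrier, read from one member to the other? The barrier in electronic energy above the separated molecules at ωB97M-V/def2-TZVP//B3LYP-D3(BJ)/def2-SVP in the gas phase of the cyclopropyl member lies 2.9 kcal/mol above that of the methoxymethyl member.

Now look at the transition states, and judge for yourself what you see there. In each member the reacting atoms form a ring of five atoms. The group you changed stands on C6. The bond to ask about next is N4-C6. How long is it? N4-C6 at the transition state of the methoxymethyl member, 2.21 Å, is shorter than that bond at the transition state of the cyclopropyl member, 2.25 Å.

Now compare the two new bonds inside each transition state. N4-C6 at the transition state of the methoxymethyl member, 2.21 Å, is longer than N5-C3, 2.16 Å. N5-C3 at the transition state of the cyclopropyl member, 2.14 Å, is shorter than N4-C6, 2.25 Å.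

What about the progress of each bond? Bond orders are Wiberg bond orders in the IAO basis, at B3LYP-D3(BJ)/def2-SVP. The two members are about the same in the N5-C3 distance, the share of its change in bond order that N4-C6 has made and the share of its change in bond order that N5-C3 has made, all at the transition state, and the transition state is early in both members.

Where does the step end? The reaction energy in electronic energy between the separate, relaxed molecules of the two sides at ωB97M-V/def2-TZVP//B3LYP-D3(BJ)/def2-SVP in the gas phase for the methoxymethyl member, -38.0 kcal/mol, and that for the cyclopropyl member, -38.1 kcal/mol, are about the same.

Finally, the barrier in electronic energy above the separated molecules at B3LYP-D3(BJ)/def2-SVP in the gas phase for the methoxymethyl member, 7.4 kcal/mol, is lower than that for the cyclopropyl member, 11.1 kcal/mol.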